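`Cl[C:9]#[N+:3][O-:4].C[C:7](C)=[N:2]C1CC1`

One group differs between these two reactions: the chlorine on C9 of `[O-][N+]#CCl` is replaced by a vinyl group in `C=CC#[N+][O-]`. Everything else stays put, and the partner in both is `CC(C)=NC1CC1`. The chloro member runs `Cl[C:9]#[N+:3][O-:4].C[C:7](C)=[N:2]C1CC1>>C[C:7]1(C)[O:4][N:3]=[C:9](Cl)[N:2]1C1CC1`, and the vinyl member runs `C=C[C:9]#[N+:3][O-:4].C[C:7](C)=[N:2]C1CC1>>C=C[C:9]1=[N:3][O:4][C:7](C)(C)[N:2]1C1CC1`. Read the drawings from left to right and two new bonds appear: C9-N2 forms and O4-C7 forms, closing a five-membered ring of C7, O4, N3, C9 and N2. N2-C7 drops to a single bond in the same step, and C9-N3 is drawn triple on the left and double on the right. The group that was swapped sits directly on C9, an atom that gains a bond. O4 is tied to C9 through N3, and C7 belongs to the partner.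

What does that swap do to the barrier? Does the new bond at C9 look different from one member to the other at the transition state? And what about O4-C7, the bond away from the group?

The setting, unless another is named: electronic energy, ωB97M-V/def2-TZVP//B3LYP-D3(BJ)/def2-SVP, the gas phase, with a barrier measured from the separated molecules. Going from the vinyl member to the chloro member lowers the barrier in electronic energy above the separated molecules at ωB97M-V/def2-TZVP//B3LYP-D3(BJ)/def2-SVP in the gas phase by 2.7 kcal/mol, from 9.0 kcal/mol to 6.3 kcal/mol. Beside that, the barrier in electronic energy above the separated molecules at B3LYP-D3(BJ)/def2-SVP in the gas phase for the vinyl member, 5.2 kcal/mol, is higher than that for the chloro member, 2.0 kcal/mol.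

That is the effect on the energy; now to the structures. By bond order is meant the Wiberg bond order in the IAO basis, at B3LYP-D3(BJ)/def2-SVP. Both transition states hold the reacting atoms in a ring of five. Take C9-N2 to begin with, the bond on the atom that carries the group. In the optimised structures, C9-N2 at the transition state of the chloro member, 2.08 Å, is longer than that bond at the transition state of the vinyl member, 2.02 Å. Then comes O4-C7, the bond that ends up joining the partner's carbon to the oxygen. At this second bond, O4-C7 at the transition state of the chloro member, 2.68 Å, is longer than that bond at the transition state of the vinyl member, 2.62 Å.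

Which of the two new bonds has come further along the way? Looking at the vinyl member, C9-N2 is further along than O4-C7 at the transition state of the vinyl member. Side by side, the transition state is early in both members, and the two members are about the same in the mean share of their change in bond order that the two forming bonds have made and the synchronicity, all at the transition state.

Then the end of the step, where the rings stand finished as `CC1(C)ON=C(Cl)N1C1CC1` and `C=CC1=NOC(C)(C)N1C1CC1`. For the finished step, the reaction energy in electronic energy between the separate, relaxed molecules of the two sides at ωB97M-V/def2-TZVP//B3LYP-D3(BJ)/def2-SVP in the gas phase for the vinyl member, -45.9 kcal/mol, is higher than that for the chloro member, -57.8 kcal/mol.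

And the O4-C7 distance at the transition state, does it go along with the barrier in this pair?

In this pair the lower barrier in electronic energy above the separated molecules at ωB97M-V/def2-TZVP//B3LYP-D3(BJ)/def2-SVP in the gas phase goes with the longer O4-C7 distance at the transition state.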